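Look at the two partners one at a time. In `CC(C)/[CH:1]=[S+:6]/[O-:2]` the isopropyl group sits on C1, and C1 is doubly bonded to S6, which carries O2. As drawn, S6 bears the formal positive charge and O2 the formal negative one. In `[CH2:9]=[CH:7]C(F)(F)F` the trifluoromethyl group sits on C7, and the neighbouring C9 is a methylene end.

Now you can write the whole step: `CC(C)/[CH:1]=[S+:6]/[O-:2].FC(F)(F)[CH:7]=[CH2:9]>>CC(C)[C@@H:1]1[S:6][O:2][CH2:9][C@H:7]1C(F)(F)F`

What has to change? C1-C7 forms, and O2-C9 forms. C1-S6 drops to a single bond, and C7-C9 drops to a single bond. The product you get is a ring of five atoms: C1, S6, O2, C9 and C7.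

The step drawn here, read from left to right, is a 1,3-dipolar cycloaddition of a sulfine (a thiocarbonyl oxide) to an alkene.

At the saddle point the reacting atoms form a ring of five atoms, and its shape is exo. That saddle point and the minima on both sides were optimised at B3LYP-D3(BJ)/def2-SVP, and every other level here is a single point on those structures.

So what is open? How high is the barrier at each level, and what reaction energy does each level report? How far does each number stand from the one at the geometry's own level?

To fix the convention, the level is B3LYP-D3(BJ)/def2-SVP in the gas phase and the energies are given in electronic energy, unless something else is named; a barrier is counted from the separated molecules. Where do you start? With the geometry's own level, which shows a barrier of 6.9 kcal/mol in electronic energy above the separated molecules at B3LYP-D3(BJ)/def2-SVP in the gas phase. The first single point brings a barrier of 9.6 kcal/mol in electronic energy above the separated molecules at M06-2X/6-31G(d)//B3LYP-D3(BJ)/def2-SVP in the gas phase. Next in line comes a barrier of 6.7 kcal/mol in electronic energy above the separated molecules at PBE0-D3(BJ)/def2-SVP//B3LYP-D3(BJ)/def2-SVP in the gas phase. Then you meet a barrier of 16.2 kcal/mol in electronic energy above the separated molecules at PBE0-D3(BJ)/def2-TZVP//B3LYP-D3(BJ)/def2-SVP in the gas phase. The last single point brings a barrier of 22.0 kcal/mol in electronic energy above the separated molecules at ωB97X-D/def2-TZVP//B3LYP-D3(BJ)/def2-SVP in the gas phase.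

And the two sides of the step? The geometry's own level reports a reaction energy in electronic energy between the separate, relaxed molecules of the two sides at B3LYP-D3(BJ)/def2-SVP in the gas phase that comes to -47.5 kcal/mol. The first single point reports a reaction energy in electronic energy between the separate, relaxed molecules of the two sides at M06-2X/6-31G(d)//B3LYP-D3(BJ)/def2-SVP in the gas phase that comes to -55.1 kcal/mol. Next in line stands a reaction energy in electronic energy between the separate, relaxed molecules of the two sides at PBE0-D3(BJ)/def2-SVP//B3LYP-D3(BJ)/def2-SVP in the gas phase that comes to -54.7 kcal/mol. Then you meet a reaction energy in electronic energy between the separate, relaxed molecules of the two sides at PBE0-D3(BJ)/def2-TZVP//B3LYP-D3(BJ)/def2-SVP in the gas phase that comes to -37.2 kcal/mol. The last single point reports a reaction energy in electronic energy between the separate, relaxed molecules of the two sides at ωB97X-D/def2-TZVP//B3LYP-D3(BJ)/def2-SVP in the gas phase that comes to -34.2 kcal/mol.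

Now set each barrier against the geometry's own level, in the same order. To begin with, going from B3LYP-D3(BJ)/def2-SVP to M06-2X/6-31G(d)//B3LYP-D3(BJ)/def2-SVP, in electronic energy in the gas phase, raises the barrier, counted from the separated molecules, by 2.7 kcal/mol. Next, going from B3LYP-D3(BJ)/def2-SVP to PBE0-D3(BJ)/def2-SVP//B3LYP-D3(BJ)/def2-SVP, in electronic energy in the gas phase, moves the barrier, counted from the separated molecules, by 0.2 kcal/mol, which counts as about the same. Then, going from B3LYP-D3(BJ)/def2-SVP to PBE0-D3(BJ)/def2-TZVP//B3LYP-D3(BJ)/def2-SVP, in electronic energy in the gas phase, raises the barrier, counted from the separated molecules, by 9.3 kcal/mol. Finally, going from B3LYP-D3(BJ)/def2-SVP to ωB97X-D/def2-TZVP//B3LYP-D3(BJ)/def2-SVP, in electronic energy in the gas phase, raises the barrier, counted from the separated molecules, by 15.1 kcal/mol.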